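The bonds that have to be made in `CC(=O)[C:2]#[N+:8][S-:5].CC(C)N(C)[C:6]#[N:9]>>CC(=O)[c:2]1[n:8][s:5][c:6](N(C)C(C)C)[n:9]1` are C2-N9 and S5-C6. C2 carries the acetyl group and is triple-bonded to N8; N8 bears the formal positive charge and S5, attached to N8, the formal negative charge. In the partner, C6 is triple-bonded to N9 and carries a nitrogen with one methyl and one isopropyl group. C2-N8 and N9-C6, both drawn triple on the left, are bonds of the ring on the right, a five-membered ring of C2, N8, S5, C6 and N9.

The step drawn here, read from left to right, is a 1,3-dipolar cycloaddition of a nitrile sulfide to a nitrile.

The saddle point of this step and the minima on both sides were optimised at B3LYP-D3(BJ)/def2-SVP in the gas phase; every other level is a single point on those geometries. How high is the barrier at the geometry's own level? What does each other level give for the same saddle point, and how far does that number stand from the barrier at the geometry's own level? What follows is electronic energy at B3LYP-D3(BJ)/def2-SVP in the gas phase wherever nothing else is named, with each barrier counted from the complex of the two partners.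

For the saddle point as optimised, the calculation finds a barrier in electronic energy above the complex of the two partners at B3LYP-D3(BJ)/def2-SVP in the gas phase that comes to 11.6 kcal/mol. One single point gives a barrier in electronic energy above the complex of the two partners at B3LYP/6-31G(d)//B3LYP-D3(BJ)/def2-SVP in the gas phase that comes to 12.8 kcal/mol. The next brings a barrier in electronic energy above the complex of the two partners at B3LYP/def2-SVP//B3LYP-D3(BJ)/def2-SVP in the gas phase that comes to 13.3 kcal/mol. A third yields a barrier in electronic energy above the complex of the two partners at B3LYP-D3(BJ)/6-31G(d)//B3LYP-D3(BJ)/def2-SVP in the gas phase that comes to 11.1 kcal/mol. The remaining single point has a barrier in electronic energy above the complex of the two partners at B3LYP-D3(BJ)/def2-TZVP//B3LYP-D3(BJ)/def2-SVP in the gas phase that comes to 13.1 kcal/mol.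

Now the whole step, from the complex to the product. The optimised minima have a reaction energy in electronic energy between the minima at the two ends of the path at B3LYP-D3(BJ)/def2-SVP in the gas phase that comes to -48.1 kcal/mol. Single points on those minima give a reaction energy in electronic energy between the minima at the two ends of the path at B3LYP/6-31G(d)//B3LYP-D3(BJ)/def2-SVP in the gas phase that comes to -46.0 kcal/mol and a reaction energy in electronic energy between the minima at the two ends of the path at B3LYP/def2-SVP//B3LYP-D3(BJ)/def2-SVP in the gas phase that comes to -45.9 kcal/mol. The remaining two are a reaction energy in electronic energy between the minima at the two ends of the path at B3LYP-D3(BJ)/6-31G(d)//B3LYP-D3(BJ)/def2-SVP in the gas phase that comes to -48.2 kcal/mol and a reaction energy in electronic energy between the minima at the two ends of the path at B3LYP-D3(BJ)/def2-TZVP//B3LYP-D3(BJ)/def2-SVP in the gas phase that comes to -46.2 kcal/mol.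

What remains is the distance of each single-point barrier from the barrier at the geometry's own level. Taken in the same order, in electronic energy in the gas phase, the change from B3LYP-D3(BJ)/def2-SVP to B3LYP/6-31G(d)//B3LYP-D3(BJ)/def2-SVP raises the barrier, counted from the complex of the two partners, by 1.2 kcal/mol. Next, in electronic energy in the gas phase, the change from B3LYP-D3(BJ)/def2-SVP to B3LYP/def2-SVP//B3LYP-D3(BJ)/def2-SVP raises the barrier, counted from the complex of the two partners, by 1.7 kcal/mol. For the third single point, in electronic energy in the gas phase, the change from B3LYP-D3(BJ)/def2-SVP to B3LYP-D3(BJ)/6-31G(d)//B3LYP-D3(BJ)/def2-SVP moves the barrier, counted from the complex of the two partners, by 0.5 kcal/mol, which counts as about the same. Finally, in electronic energy in the gas phase, the change from B3LYP-D3(BJ)/def2-SVP to B3LYP-D3(BJ)/def2-TZVP//B3LYP-D3(BJ)/def2-SVP raises the barrier, counted from the complex of the two partners, by 1.5 kcal/mol. Outside that comparison, ωB97M-V/def2-TZVP, which benchmarks usually find more accurate, gives this step a reaction energy of -56.2 kcal/mol on the same geometries.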